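Which groups sit next to the metal in this step? Here it is: `[Ni:2](<-[P:3](c1ccccc1)(c1ccccc1)c1ccccc1)([Cl:6])[CH2:5][CH2:4]c1c(OCC(=O)O)cc2C[C@@H](C(c2c1Cl)=O)C(C)C>>[NiH:2]<-1([Cl:6])(<-[P:3](c2ccccc2)(c2ccccc2)c2ccccc2)<-[CH2:5]=[CH:4]1c1c(c2C(=O)[C@H](Cc2cc1OCC(=O)O)C(C)C)Cl`. The ligands on Ni2 at the start include triphenylphosphine and chloride, and the alkyl chain joins through C5, with C4 carrying an aryl ring that holds a chlorine, an ether arm ending in an acid, and a fused ketone ring with an isopropyl group. The step is the loss of a beta hydrogen from a nickel alkyl to the metal. An arrow shows a ligand atom that lends electrons to the metal, and neighbouring carbons with arrows are held side-on as one unit. As the drawing has it, Ni2-H4 forms, and C4-H4 breaks; C4 joins Ni2 as part of the bound alkene. It is not drawn, but at the start H4 and C4 are already held by Ni2, an agostic contact. OrbMol v2 (a neural network potential) gave both geometries and energies. All three points were computed with paired spins, as a singlet.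

The forecaster had the structures, the type of step, the method and a remark on the start, but no number. The forecaster saw a primed start, with H4 already leaning on Ni2 and no costly opening of a site or rotation of the chain in the way. The forecaster reasoned that only a short slide of H4 from C4 to Ni2 remained while C4-C5 tightened toward a double bond, and judged that compact, fairly electrophilic nickel reached the hydrogen easily, which pointed to a small barrier. The neutral metal, kept moderately electron-rich by the chloride, seemed able to push electrons into the breaking C4-H4 bond, and without a cationic charge the agostic contact had little stabilisation to surrender. The crowded aryl ring on C4 seemed to weaken that hold, yet it probably turned out of line with the new alkene, which then gained only part of the usual styrene-type stabilisation and sat awkwardly on Ni2. The forecaster judged that the remote acid and ketone mattered little. The strong Ni2-H4 bond and the bound alkene seemed unlikely to repay the lost carbon-hydrogen and nickel-alkyl bonds, and the hydride competed with the phosphine at the metal, so the forecaster settled on a mildly uphill step with a late saddle point, Ni2-H4 almost formed there.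

What did the calculation find? In the first minimum C4-H4 reads 1.24 Å, and Ni2-C4 is 2.09 Å in the first minimum. In the first minimum Ni2-C5 is 1.89 Å, at the saddle point 2.02 Å. Ni2-H4 is 1.57 Å in the first minimum, 1.43 Å in the transition structure and 1.44 Å in the second minimum. The guess for Ni2-H4 at the transition state, 1.47 Å, proved 0.04 Å too long. No length is given for C4-H4 in the transition structure, where the method is less certain. At the transition state C5-C4 measures 1.40 Å; it is 1.47 Å in the first minimum and 1.36 Å in the second minimum. Ni2-P3 reads 2.19 Å at the saddle, against 2.26 Å in the first minimum and 2.14 Å in the second minimum. At the saddle point Ni2-Cl6 reads 2.22 Å; it is 2.17 Å in the first minimum and 2.23 Å in the second minimum. At the start C5 stands across Ni2 from P3, at the end the former H4 from Cl6, and no rearranged form was computed.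

OrbMol v2 aims to copy ωB97M-V/def2-TZVPD, and a small network trained at this level on like steps corrected the electronic energies. Zero-point energy is not part of the electronic energies, while a hydrogen moves in this step. Gas-phase electronic energy is meant, counted from the starting minimum. The calculation shows a 2.2 kcal/mol barrier. One initial conformer stands behind the barrier. The second minimum sits 1.1 kcal/mol above the first. How did the forecast fare? The guess of 7.0 kcal/mol for the barrier lay 4.8 kcal/mol too high, and the guess of 4.0 kcal/mol for end minus start came out 2.9 kcal/mol too high. How far can you trust that barrier? One barrier of the step, forward or back, lies near the error of the method. Counting zero-point energy, less than one kcal/mol is left of the reverse barrier. The other steps of the cycle were not calculated.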